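In `Br[C:8]#[N+:4][O-:9].COC(=O)[CH:2]=[C:3](C)C>>COC(=O)[C@@H:2]1[C:8](Br)=[N:4][O:9][C:3]1(C)C`, C2 of the alkene carries a methoxycarbonyl group and one hydrogen, C3 carries two methyl groups, and C8 of the nitrile oxide `[O-:9][N+:4]#[C:8]Br` carries bromine. The second member keeps that partner and everything around the reacting atoms, with the alkene `C[C:3](C)=[CH:2]Cl`, where a chloro group stands on C2 in place of the methoxycarbonyl group. In both members C8-C2 and O9-C3 form, so a ring of five atoms closes. The one change therefore sits directly on an atom that takes up a new bond.

From the structures, the forecaster expected the chloro group to leave the frontier orbitals of the alkene almost unchanged. The forecaster reasoned that the ester group would pull down the unoccupied orbital of the alkene and strengthen its interaction with the occupied orbital of the dipole. The forecaster argued that the same group would polarise the double bond to suit the carbon end of the dipole. The forecaster concluded that the methoxycarbonyl member would have the lower barrier by a limited margin, since the end with the two methyl groups would carry the main cost in both members.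

What follows is electronic energy at ωB97M-V/def2-TZVP on geometries from B3LYP-D3(BJ)/def2-SVP in the gas phase, with each barrier counted from the separated molecules, wherever nothing else is named. The blind forecast that the methoxycarbonyl member would have the lower barrier holds: the barrier in electronic energy above the separated molecules at ωB97M-V/def2-TZVP//B3LYP-D3(BJ)/def2-SVP in the gas phase for the chloro member, 12.0 kcal/mol, is higher than that for the methoxycarbonyl member, 9.4 kcal/mol. As for the size of the gap, the blind forecast of 2.0 kcal/mol for the gap by which the methoxycarbonyl member would lie below the other, both barriers taken in electronic energy above the separated molecules at ωB97M-V/def2-TZVP//B3LYP-D3(BJ)/def2-SVP in the gas phase, came out 0.6 kcal/mol too small, which counts as a hit. In the calculation, the barrier in electronic energy above the separated molecules at ωB97M-V/def2-TZVP//B3LYP-D3(BJ)/def2-SVP in the gas phase of the chloro member lies 2.6 kcal/mol above that of the methoxycarbonyl member. For the level of the geometries, the barrier in electronic energy above the separated molecules at B3LYP-D3(BJ)/def2-SVP in the gas phase for the chloro member, 7.0 kcal/mol, is higher than that for the methoxycarbonyl member, 4.6 kcal/mol.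

Each transition state can now be examined in turn. The charges are IAO charges and the bond orders are of Wiberg's kind, in the IAO basis, at B3LYP-D3(BJ)/def2-SVP. The transition state is early in both members. The varied group stands on C2. The next bond to ask about is C8-C2. C8-C2 at the transition state of the methoxycarbonyl member, 2.29 Å, is longer than that bond at the transition state of the chloro member, 2.25 Å. For O9-C3, the bond to the carbon bearing the two methyl groups, O9-C3 at the transition state of the chloro member, 2.42 Å, is longer than that bond at the transition state of the methoxycarbonyl member, 2.33 Å. At the partner's end of the forming ring, the two members are about the same in the charge on C8 and the charge on O9, all at the transition state. The question of where the step ends stands apart from the saddle point. The reaction energy in electronic energy between the separate, relaxed molecules of the two sides at ωB97M-V/def2-TZVP//B3LYP-D3(BJ)/def2-SVP in the gas phase for the methoxycarbonyl member, -56.5 kcal/mol, is higher than that for the chloro member, -57.6 kcal/mol.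

The two alkene carbons remain. The charge on C2 at the transition state of the methoxycarbonyl member, -0.23 e, is more negative than that at the transition state of the chloro member, -0.18 e. On C3, the charge on C3 at the transition state of the chloro member, 0.07 e, is more negative than that at the transition state of the methoxycarbonyl member, 0.12 e. Does the barrier go along with the charge on C3 here?

In this pair the lower barrier in electronic energy above the separated molecules at ωB97M-V/def2-TZVP//B3LYP-D3(BJ)/def2-SVP in the gas phase goes with the more positive charge on C3 at the transition state.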